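Begin at the reactant end of the path, before any bond has started to change. You have the reactant on the left and the product on the right: `CO[Si](OC)(OC)/[CH:1]=[CH:3]/C(=[OH+])[CH:2]=[CH2:9]>>CO[Si](OC)(OC)[C@H:1]1[CH2:9][CH+:2]C(O)=[CH:3]1`. The step drawn here, read from left to right, is a Nazarov cyclisation.

What is the molecule on the left? It is a cation, an open chain of five carbons with a protonated carbonyl group at its centre. The central carbon carries no label in the drawing. It holds a double bond to an oxygen, and that oxygen bears a hydrogen and the formal positive charge. To either side of this carbon stands a carbon-carbon double bond. On one side you find C3 joined to C1, on the other C2 joined to C9.

Now, what sits on the reacting atoms? C1 bears one hydrogen and a trimethoxysilyl group, attached through silicon, with three methoxy groups on the silicon. C3 bears one hydrogen and stands next to the central carbon. C2 likewise bears one hydrogen and stands next to the central carbon. C9 is a methylene end, with two hydrogens and nothing else. The silyl group therefore sits at one terminus of the chain, and the other terminus is bare.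

Which bond forms? The two termini meet: C9-C1 forms, and it is the one new bond of the step. What becomes of the two double bonds? C9-C2 drops to a single bond, and C3-C1 drops to a single bond.

Look now at the molecule on the right. Walk round its ring: C1, C9, C2, the central carbon, C3, and back to C1. That makes a five-membered ring. The oxygen is now a hydroxyl group on the central carbon, joined to it by a single bond, and the central carbon holds a double bond to C3. The formal positive charge is drawn on C2, which keeps its one hydrogen. C9 is a ring methylene between C1 and C2. C1 still bears the trimethoxysilyl group and its hydrogen, and it is now a stereocentre, with four different neighbours: silicon, hydrogen, C9 and C3.

Counted from the minimum at the reactant end of the path, the energies are electronic, at B3LYP-D3(BJ)/def2-SVP in the gas phase; how far a bond has come is measured by the share made of its change in Wiberg bond order from end to end of the path. The barrier comes to 16.4 kcal/mol, the reaction energy to -11.9 kcal/mol. At the saddle point C9-C1 measures 2.07 Å (bond order 0.46). The 34 steps of its class, computed alike, have a median of 45% for how far the forming bond has come at the saddle point, and eight of ten lie between 36% and 51%; here it is 45%: this step lies inside that span. These steps split at their median reaction energy, -2.8 kcal/mol: the half with the lower reaction energies has its saddle points at a median of 38%, the other half at 48%: in this class the bonds have come less far at the saddle points of the steps with the lower reaction energies; this step is of the half with the lower reaction energies. Three classes, computed alike and ordered by their median reaction energies, each with that median and, behind it, the median of how far the bonds have come at its saddle points: an addition of a singlet carbene to an alkyne (a cyclopropene forms), 45 steps: -66.8 kcal/mol, 26%; a transfer of two hydrogens from an amine borane to a carbonyl group, 97 steps: -15.3 kcal/mol, 38%; this step's class, 34 steps: -2.8 kcal/mol, 45%.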